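The bonds to be made and broken stand in the step as drawn: `COC(=O)c1ccc([C@@H:10]2[CH:11]=[CH:1][CH2:8][CH:3]=[CH:6]2)cc1>>COC(=O)c1ccc(-[c:10]2[cH:11][cH:1][cH:8][cH:3][cH:6]2)cc1.[H][H]`. H10-H8 forms, and H10-C10 and C8-H8 break, so one bond forms and two break. C10 carries H10 and the benzene ring with the ester group. C8 carries H8 and a second hydrogen. These two carbons belong to a six-membered ring, with two ring atoms between them on either side.

What becomes of the ring bonds? All six stay in place as connections between carbons. C10-C11, C10-C6, C1-C8 and C8-C3 are single in the reactant and gain double-bond character. C11-C1 and C3-C6 are drawn double in the reactant and are ring bonds of the arene in the product. The step drawn here, read from left to right, is a loss of dihydrogen from a cyclohexa-1,4-diene to an arene.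

The saddle point of this step and the minima on both sides were optimised at B3LYP-D3(BJ)/def2-SVP, and every other level enters as a single point on those structures. What does a change of level do to the barrier, where does the barrier stand at each level, and what reaction energy belongs to each? The level is B3LYP-D3(BJ)/def2-SVP in the gas phase and the energies are given in electronic energy, unless something else is named; a barrier is counted from the reactant at its lowest located minimum.

What does a change of basis set alone do? Two of the levels keep the functional of the geometry's own level and change the basis set. For the first of these, set against B3LYP-D3(BJ)/def2-SVP, B3LYP-D3(BJ)/6-31G(d)//B3LYP-D3(BJ)/def2-SVP raises the barrier, counted from the reactant at its lowest located minimum, by 2.5 kcal/mol, both in electronic energy in the gas phase. For the second, set against B3LYP-D3(BJ)/def2-SVP, B3LYP-D3(BJ)/def2-TZVP//B3LYP-D3(BJ)/def2-SVP moves the barrier, counted from the reactant at its lowest located minimum, by 0.3 kcal/mol, which counts as about the same, both in electronic energy in the gas phase.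

What happens when the functional changes as well? Two levels pair another functional with other basis sets. The calculation finds that set against B3LYP-D3(BJ)/def2-SVP, M06-2X/6-311+G(d,p)//B3LYP-D3(BJ)/def2-SVP raises the barrier, counted from the reactant at its lowest located minimum, by 4.2 kcal/mol, both in electronic energy in the gas phase. Computed on the same structures, set against B3LYP-D3(BJ)/def2-SVP, M06-2X/6-31G(d)//B3LYP-D3(BJ)/def2-SVP raises the barrier, counted from the reactant at its lowest located minimum, by 5.0 kcal/mol, both in electronic energy in the gas phase.

And with the basis set held and another functional in its place? One level of that kind remains. In the calculation, set against B3LYP-D3(BJ)/def2-SVP, PBE0-D3(BJ)/def2-SVP//B3LYP-D3(BJ)/def2-SVP moves the barrier, counted from the reactant at its lowest located minimum, by 0.2 kcal/mol, which counts as about the same, both in electronic energy in the gas phase.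

Now to the barriers themselves, in the same order of levels. Where does the barrier stand at each one? As computed, with the saddle point and the minima on both sides kept as optimised at B3LYP-D3(BJ)/def2-SVP, the barrier in electronic energy above the reactant at its lowest located minimum in the gas phase comes to 45.2 kcal/mol at B3LYP-D3(BJ)/def2-SVP, 47.7 kcal/mol at B3LYP-D3(BJ)/6-31G(d), 45.5 kcal/mol at B3LYP-D3(BJ)/def2-TZVP, 49.4 kcal/mol at M06-2X/6-311+G(d,p), 50.2 kcal/mol at M06-2X/6-31G(d) and 45.0 kcal/mol at PBE0-D3(BJ)/def2-SVP.

What energy separates the two sides of the step? The calculation places the step from `COC(=O)c1ccc(C2C=CCC=C2)cc1` to `COC(=O)c1ccc(-c2ccccc2)cc1` and `[H][H]` at a reaction energy of -5.3 kcal/mol in electronic energy between the separate, relaxed molecules of the two sides at B3LYP-D3(BJ)/def2-SVP in the gas phase. The two single points with the basis set changed come to a reaction energy of -6.1 kcal/mol in electronic energy between the separate, relaxed molecules of the two sides at B3LYP-D3(BJ)/6-31G(d)//B3LYP-D3(BJ)/def2-SVP in the gas phase and a reaction energy of -7.1 kcal/mol in electronic energy between the separate, relaxed molecules of the two sides at B3LYP-D3(BJ)/def2-TZVP//B3LYP-D3(BJ)/def2-SVP in the gas phase. The two with the other pairing of functional and basis set come to a reaction energy of -2.6 kcal/mol in electronic energy between the separate, relaxed molecules of the two sides at M06-2X/6-311+G(d,p)//B3LYP-D3(BJ)/def2-SVP in the gas phase and a reaction energy of -2.4 kcal/mol in electronic energy between the separate, relaxed molecules of the two sides at M06-2X/6-31G(d)//B3LYP-D3(BJ)/def2-SVP in the gas phase. The remaining level gives a reaction energy of -0.7 kcal/mol in electronic energy between the separate, relaxed molecules of the two sides at PBE0-D3(BJ)/def2-SVP//B3LYP-D3(BJ)/def2-SVP in the gas phase.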